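A benzene ring fused to a thiophene ring forms the core of the molecule, and a side chain on that core carries a phenyl ring and a methoxy-bearing aryl ring: `[c:6]1(cccc[c:5]1[NH:3][C:4]([C@@H](c1ccccc1)[O:7]c1cccc2c1cc(s2)/C(=N\[H])N)=[O:2])OC`. The thiophene carbon beside sulfur holds an amidine group. The benzene part of the core holds the ether oxygen O7 on the carbon next to the ring fusion. O7 leads to a stereogenic carbon that carries a hydrogen, the phenyl ring and the carbonyl carbon C4. C4 holds O2 and is bonded to N3, and N3 carries H3 and the aryl carbon C5. The adjacent ring carbon C6 bears the methoxy group, which places that group beside the nitrogen on the aryl ring.

The motion is a rotation about the bond from carbon to nitrogen in an N-aryl amide. On the carbon end of C4-N3 sit O2 and the stereogenic carbon; on the nitrogen end sit H3 and the methoxy-bearing ring. OrbMol v2 (a neural network potential) supplied both energies and geometries.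

The drawing leaves several matters open. Which group on N3 lies beside O2 at each end of the turn? Do the three bonds at N3 stay in one plane at the top? Does C4-N3 stretch on the way? Does the contact between H3 and O7 survive? What does the aryl ring do about its own bond to N3? How high is the saddle point, and where does the end lie against the start?

The torsions come first. C5 and H3 trade places: C5 is on the side of O2 at the outset, H3 at the finish. At the outset the torsion O2-C4-N3-H3 is about 175°, at the top 105°, at the finish about 10°. The torsion angle O2-C4-N3-C5 reads -125° at the top, against about 0° at the outset and about -175° at the finish. At the top both groups on N3 lean away from O2, one on each face of the carbonyl plane. The nitrogen and the bonds at the carbonyl come next. At the top the sum of the three bond angles at N3 comes to about 340°; it is 360° at the outset and 360° at the finish. C4-N3 runs from 1.35 Å through 1.43 Å at the top to 1.36 Å. At the top C4-O2 is 1.20 Å; it is 1.21 Å at the outset and 1.22 Å at the finish. The ether side and the aryl ring complete the geometry. H3···O7 moves from 2.0 Å at the outset to 2.6 Å at the top and to 3.7 Å at the finish. A turn about C5-N3 comes with the motion: the tilt about C5-N3, counted from flat, moves from about 5° through about 50° at the top to about 60°.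

The potential approximates ωB97M-V with def2-TZVPD. The three points are the start, the saddle point and the second minimum, and their energies complete the walk. Gas-phase electronic energy is meant, counted from the starting form, if nothing else is said. The path crosses a saddle point 16.5 kcal/mol above the start in electronic energy. A single starting conformer lies behind the barrier. The second minimum sits 6.2 kcal/mol above the first in electronic energy. The second form faces a barrier of 10.3 kcal/mol in electronic energy for the way back. Thermal corrections give 16.7 kcal/mol as the free energy of activation at 298 K (Grimme's treatment of low modes), and in free energy at 298 K the end lies at 6.2 kcal/mol against the start. Just one of the two ways over the top was computed.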